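`C[C:6](O)([CH3:2])[C:8](C)(C)[CH:1]=O`

On C6 of the reactant sit a hydroxyl group, the methyl group C2 and a second methyl group. Next to it, on C8, sit two further methyl groups and the formyl carbon C1. Neither C6 nor C8 carries a hydrogen atom, while C1 carries one hydrogen atom and a doubly bonded oxygen atom. The step is drawn as `C[C:6](O)([CH3:2])[C:8](C)(C)[CH:1]=O>>C[C:6](O)=[C:8](C)C.O=[CH:1][CH3:2]`. Read from left to right, the drawing takes C2 off C6 and attaches it to C1. C2-C1 forms, C6-C2 breaks and C8-C1 breaks, which makes one bond formed and two broken. C6-C8 rises to a double bond, and the hydroxyl group stays on C6. One molecule thus becomes two: the enol `C[C:8](C)=[C:6](C)O`, which holds C6 and C8, and acetaldehyde, `[CH3:2][CH:1]=O`, which holds C1 and C2. At the transition state the reacting atoms form a ring of four atoms, running from C2 through C6 and C8 to C1 and back to C2.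

What might one expect from these structures alone? The forecaster reasoned that a carbon group migrating through four centres would have no favourable orbital alignment. It reasoned that C2 would have to pass through a geometry half-bonded to two carbons at once, and that this should be costly in itself. The hydroxyl group on C6 should stabilise positive character during the loosening of C6-C2. The two methyl groups on C8 should favour a well-substituted new double bond, but the forecaster thought that both effects would only trim the cost. The forecaster judged the overall reaction to be endothermic, so the transition state should sit near the middle of the path.

The sequence of events was a separate matter. The forecaster reasoned that the migration of C2 would build electron density at C6 and push the fragmentation. C8-C1 should still be substantially intact at the saddle point. It should give way only with the new C2-C1 contact largely established. That would make C2-C1 the earlier change. The forecaster expected a distinct later phase in which C8-C1 would finally depart, and it concluded that the path should run in two stages.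

The computed path can now be taken up from its reactant end. Throughout, unless something else is named, an energy here is an electronic energy at B3LYP-D3(BJ)/def2-SVP in the gas phase, and a barrier is counted from the minimum at the reactant end of the path. For the bonds, the bond orders are of Wiberg's kind, in the IAO basis and the charges are IAO charges. The discussion keeps to one stretch of the path, the one in which the bonds change. Three distances are the ones to watch there: C2-C1, C6-C2 and C8-C1. 25% into the stretch of the path in which the bonds change, the electronic energy at B3LYP-D3(BJ)/def2-SVP in the gas phase stands at 58.1 kcal/mol above the minimum at the reactant end of the path; C2-C1 is 2.21 Å long (bond order 0.20), C6-C2 is 2.16 Å long (0.61), C8-C1 is 1.55 Å long (0.90).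

Where in this stretch does the saddle point lie? The transition state comes at 43% of the stretch of the path in which the bonds change. Concerning the place of that point, the blind forecast that the transition state would be central holds: judged by how far the bond changes have come, the transition state is central. What height does the calculation assign to it? The calculation finds a barrier of 68.5 kcal/mol in electronic energy above the minimum at the reactant end of the path at B3LYP-D3(BJ)/def2-SVP in the gas phase. Beside it stands a barrier of 73.3 kcal/mol in electronic energy above the minimum at the reactant end of the path at ωB97M-V/def2-TZVP//B3LYP-D3(BJ)/def2-SVP in the gas phase. The blind forecast of 62.0 kcal/mol for the barrier in electronic energy above the minimum at the reactant end of the path at B3LYP-D3(BJ)/def2-SVP in the gas phase was 6.5 kcal/mol too low.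

Do C2-C1, C6-C2 and C8-C1 change together or one after the other? Each bond has its own midpoint along the stretch: C6-C2 is half changed at 31% of the stretch of the path in which the bonds change; C2-C1 is half changed at 42% of that stretch; C8-C1 is half changed at 70% of that stretch. Along the path C6-C2 changes before C8-C1. The blind forecast that C2-C1 would change before C8-C1 along the path holds: along the path C2-C1 changes before C8-C1. At the saddle point itself, at the transition state, C8-C1 is less advanced than C2-C1, and C6-C2 is further along than C8-C1 at the transition state. On the profile as a whole, the blind forecast that the path would run in two stages does not hold: the path has a single stage.

Beyond the saddle point, the bond to watch is C8-C1. 99% into the stretch of the path in which the bonds change, the electronic energy at B3LYP-D3(BJ)/def2-SVP in the gas phase stands at 24.6 kcal/mol above the minimum at the reactant end of the path; C2-C1 is 1.52 Å long (bond order 1.00), C6-C2 is 2.77 Å long (0.00), C8-C1 is 2.32 Å long (0.14). At 99% of that stretch the path is not yet at its end: the energy there lies 13.4 kcal/mol above the minimum at the product end of the path. The calculation gives an 11.2 kcal/mol reaction energy in electronic energy between the minima at the two ends of the path at B3LYP-D3(BJ)/def2-SVP in the gas phase.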